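`C[c:2]1[n:7][n:9](-c2ccccc2)[c:4](=O)[o:3]1>>C[C:2]#[N+:7][N-:9]c1ccccc1.O=[C:4]=[O:3]`

`C[Si](C)(C)C[n:9]1[n:7][c:2](C)[o:3][c:4]1=O>>C[Si](C)(C)C[N-:9][N+:7]#[C:2]C.O=[C:4]=[O:3]`

The two reactions shown share their class: either one, taken from left to right as drawn, is a loss of carbon dioxide from a 1,3,4-oxadiazol-2(3H)-one to a nitrile imine.

The same five-membered ring of C2, O3, C4, N9 and N7 stands on the left-hand side of the phenyl member and of the (trimethylsilyl)methyl member. A methyl group sits on C2, and C4 carries an exocyclic oxygen. Each left-hand side is one molecule; each right-hand side is two, an open-chain nitrile imine and carbon dioxide. Two bonds break in both reactions, C2-O3 and N9-C4, and the ring is gone. No new bond joins atoms that were unbonded on the left. Bonds between neighbours change as drawn: C2-N7 rises to a triple bond, and C4-O3 rises to a double bond. The carbon dioxide consists of C4, O3 and the exocyclic oxygen. The nitrile imine is a chain from C2 through N7 to N9, with a formal positive charge on N7 and a formal negative charge on N9. The one group that is changed is the group on N9, an atom whose bond breaks: it sits on that atom on both sides. In the phenyl member a ring carbon of the phenyl group is joined to N9. In the (trimethylsilyl)methyl member a methylene carbon is joined to N9, with silicon one atom further off.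

A reaction energy is, for both members, the difference between the separate, relaxed molecules of the two sides, left-hand side subtracted from right-hand side; neither the kind of energy nor the medium changes: each number is an electronic reaction energy in the gas phase; structures are not part of the comparison: reactants and products are those optimised at B3LYP-D3(BJ)/def2-SVP for both levels; which member has the lower, that is the more negative, reaction energy is said only for differences above 1.0 kcal/mol.

Taken at B3LYP-D3(BJ)/def2-SVP, the reaction energy is 44.8 kcal/mol in the phenyl member's case and 50.4 kcal/mol in the (trimethylsilyl)methyl member's; the phenyl member's reaction energy is the lower of the two, by 5.6 kcal/mol.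

At ωB97M-V/def2-TZVP, 49.4 kcal/mol is computed as the reaction energy of the phenyl member, 54.5 kcal/mol as that of the (trimethylsilyl)methyl member; the phenyl member's reaction energy is the lower of the two, by 5.1 kcal/mol.

The difference, the (trimethylsilyl)methyl member's reaction energy less the phenyl member's, is what a formal exchange would cost or give: the (trimethylsilyl)methyl member's reaction forwards together with the phenyl member's backwards.

Between B3LYP-D3(BJ)/def2-SVP and ωB97M-V/def2-TZVP the shifts in reaction energy are +4.6 kcal/mol for the phenyl member, +4.1 kcal/mol for the (trimethylsilyl)methyl member; the difference was +5.6 kcal/mol and becomes +5.1 kcal/mol: a change of 0.5 kcal/mol.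

For this class the count runs over 86 pairs, which draw on 41 reactions: 0.2 kcal/mol is the median size of a difference's change, 4.2 kcal/mol that of a reaction energy's shift; in eight pairs out of ten the change is 0.6 kcal/mol or less; of 49 pairs with a lower member at B3LYP-D3(BJ)/def2-SVP, that member is still the lower at ωB97M-V/def2-TZVP in 49, the other one in none, and the call is too close in none; this pair is one of the pairs counted for the class.

In the case of one more pair from this class, the difference at ωB97M-V/def2-TZVP can be put equal to the one at B3LYP-D3(BJ)/def2-SVP, a rule that is off by 0.6 kcal/mol or less eight times out of ten; in 49 of the 49 ranked pairs the lower member stays the same; one reaction energy alone shifts by 4.2 kcal/mol in the median, at least double the 0.2 kcal/mol of a difference; whether either level is right in itself, these counts do not say.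

The rule, applied to this pair, misses by 0.5 kcal/mol, within the 0.6 kcal/mol allowed; the phenyl member stays the lower member, at B3LYP-D3(BJ)/def2-SVP and at ωB97M-V/def2-TZVP.

How often such an estimate holds was counted on some computed cases of the class; for further cases it may hold less often.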